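The forecaster saw the structures, the bonds that change and what was asked, and it saw no number of the calculation. The step as drawn is `COc1cc2c(cc1)[C@@H](c1ccccc1)N([c:4]1ccc[cH:5][cH:6]1)C(=N2)c1ccccc1.[CH3:3]>>c1c(OC)cc2N=C(N([C:4]3[C@@H:6]([CH:5]=CC=C3)[CH3:3])[C@H](c3ccccc3)c2c1)c1ccccc1`. The substrate holds a six-membered ring with two nitrogen atoms, fused to a benzene ring that bears a methoxy group, and three phenyl groups stand on that heterocycle. One of them is the ring on nitrogen that reacts: C4 is bonded to the nitrogen, C6 is a neighbour of C4, and C5 is a neighbour of C6. C3 is the carbon of the methyl radical. In the product, C6 carries C3 and a hydrogen, C6-C3 is the one new bond, and the unpaired electron is drawn on C4. C4-C6 and C6-C5 are drawn there as single bonds.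

The step is an addition of a small carbon radical to a carbon of a six-membered aromatic ring.

The forecaster reasoned that the step would release energy. The forecaster expected the barrier to come mainly from the cost of starting to disrupt the ring's aromatic system. The new bond should offset part of that cost. The forecaster argued that the nitrogen lone pair could stabilise spin on C4. That help should be slight because the transition state should be early and the methyl radical almost neutral in polarity. The forecaster compared the ring with plain benzene and expected a barrier close to that parent value or slightly lower. The forecaster also expected a long forming bond at the saddle point, as befits an early one.

Counting starts at the separated molecules, in gas-phase electronic energy. Both energies and geometries are those of OrbMol v2, a neural network potential.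

The addition at C6 has a 9.7 kcal/mol barrier; the blind guess of 7.5 kcal/mol for the barrier turned out 2.2 kcal/mol too low. The step comes with a reaction energy of -14.3 kcal/mol, between the separate, relaxed molecules of the two sides. The path started from a single initial conformer.

Now the geometry of the ring. The computation shows a C4-C6 distance of 1.39 Å at the reactant end of the path and C6-C5 at 1.39 Å at the path's reactant end. Next come C4-C6 at 1.42 Å in the transition structure and C6-C5 at 1.42 Å in the transition state. The optimised structures then show C4-C6 at 1.51 Å at the end of the path and C6-C5 at 1.51 Å at the path's end. The methyl carbon sits on the ring with C6-C3 measuring 1.55 Å at the end of the path. The forming bond appears with C6-C3 measuring 2.18 Å at the saddle point; the guess of 2.30 Å for C6-C3 proved 0.12 Å too long. The potential approximates ωB97M-V in def2-TZVPD. To match DFT on like steps, the energy of the separated reactants was raised by four tenths of a kcal/mol.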